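One bond to be made and one to be broken stand in `CC(C)(C)/[N:8]=[C:7](\C)[O:2][C:9](C)=O>>CC(C)(C)[N:8]([C:9](C)=O)[C:7](C)=[O:2]`: N8-C9 and O2-C9. As drawn, from left to right, this step is a Mumm rearrangement.

What is the reactant? It is an isoimide. C7 carries a methyl group, a double bond to N8 and a single bond to O2. O2 links C7 to C9, the carbon of an acetyl group, and C9 bears a methyl group and a carbonyl oxygen. N8 carries a tert-butyl group besides C7.

What is the product? It is an imide. N8 is bonded to the tert-butyl group, to C7 and to C9. C7 and C9 each carry a methyl group and a doubly bonded oxygen, and on C7 that oxygen is O2.

Which bonds change? N8-C9 forms and O2-C9 breaks, as C9 passes from O2 to N8. The two atoms between which it passes are both bonded to C7. C7-O2 rises to a double bond, and C7-N8 drops to a single bond.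

A solvent model enters by single points alone, on the geometries optimised in the gas phase; the zero of every barrier is the reactant at its lowest located minimum; every barrier here is an electronic energy at B3LYP-D3(BJ)/def2-SVP. For this step a barrier of 14.8 kcal/mol in a conductor-like polarizable continuum model of acetonitrile stands beside one of 14.4 kcal/mol in the SMD (solvation model based on density) continuum model of acetonitrile, and the shift is -0.4 kcal/mol. In the class as counted, 155 steps, eight of ten shifts lie from -0.8 kcal/mol to -0.3 kcal/mol, around a median of -0.5 kcal/mol; this step is one of the counted; it lies within that span. Turning to a further step of this class, its barrier in the conductor-like model of acetonitrile less 0.5 kcal/mol stands for the one in the SMD model of acetonitrile; the margin on that is 0.3 kcal/mol (so far does the span reach from its median); the margin is as wide as the shift scatters in the class and says nothing of a model's accuracy; at 0.3 kcal/mol the margin is over half of the median's 0.5 kcal/mol: the rule says which way the barrier shifts rather than how far. With this step's own numbers the rule reads 14.8 kcal/mol less 0.5 kcal/mol, or 14.3 kcal/mol, while the SMD model of acetonitrile gives 14.4 kcal/mol; the gap, 0.1 kcal/mol, lies inside the margin; the barrier in the conductor-like model of acetonitrile, left as it is, lies 0.4 kcal/mol from the value computed in the SMD model of acetonitrile.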